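The bonds that have to be made and broken are read by their atom labels from the reaction as drawn: `O=[S:2]1(=O)[CH2:5][CH:1]=[CH:7][C@H:6]1Br>>O=[S:2]=O.Br/[CH:6]=[CH:7]\[CH:1]=[CH2:5]`. As drawn, from left to right, this step is a cheletropic loss of sulfur dioxide from a 3-sulfolene to a diene. The reactant, `O=[S:2]1(=O)[CH2:5][CH:1]=[CH:7][C@H:6]1Br`, is a five-membered ring of one sulfur and four carbons, with S2 carrying two oxygens as a sulfonyl group. The product side holds two molecules: sulfur dioxide, `O=[S:2]=O`, and a bromine-bearing diene, `[CH2:5]=[CH:1]/[CH:7]=[CH:6]\Br`. C5-S2 and C6-S2 break. Every pair of atoms bonded on the product side is already bonded in the reactant, and the new double bonds lie along the carbon chain: C5-C1 rises to a double bond, C7-C6 rises to a double bond, and C1-C7 drops to a single bond. C5 is a ring methylene carbon and becomes the methylene end of the diene. C6 bears the bromine and one hydrogen and is a stereocentre in the ring; in the diene it is a doubly bonded carbon. Across C7-C6, the bromine and C1 stand cis as drawn. For both reaction energies the reactant side's energy is taken off the product side's: a difference between the separate, relaxed molecules of the two sides; a single level serves throughout, B3LYP-D3(BJ)/def2-SVP in the gas phase, for geometries and harmonic frequencies too; the class is one in which one molecule becomes two. This step's reaction energy: 2.9 kcal/mol in electronic energy, -0.6 kcal/mol with zero-point energy; the correction is -3.5 kcal/mol. Every vibration keeps some energy even at absolute zero, its zero-point energy; one molecule ends as two, so some vibrations have turned into free motion, and the product side holds less zero-point energy. Over all 8,144 computed steps in which one molecule becomes two, whatever their class, none larger than 24 non-hydrogen atoms, the median correction is -3.8 kcal/mol, four in five from -5.0 kcal/mol to -2.4 kcal/mol; so a step of no known class is estimated by its electronic reaction energy less 3.8 kcal/mol, with 1.4 kcal/mol as the margin. Counting this class alone, 493 steps give a median correction of -3.5 kcal/mol, four in five between -3.8 kcal/mol and -3.2 kcal/mol; the step told here stands inside that range. The reaction energy with zero-point energy of a further step of this class is estimated by its electronic reaction energy less 3.5 kcal/mol, the margin being 0.3 kcal/mol, as far as that range reaches from the median; both margins are on the correction between the two kinds of energy, neither on the level's own error. Here the rule by the count of molecules yields -0.9 kcal/mol and the calculation -0.6 kcal/mol: a gap of 0.3 kcal/mol, inside that rule's margin of 1.4 kcal/mol. With the class's median, 2.9 kcal/mol less 3.5 kcal/mol, the estimate for this step, -0.6 kcal/mol, meets the computed value to the tenth; of the two the class's rule lands nearer. B3LYP-D3(BJ)/def2-SVP puts this step's electronic reaction energy too low: on the same geometries ωB97M-V/def2-TZVP gives +12.7 kcal/mol. With zero-point energy that makes +9.2 kcal/mol, which is uphill, not downhill.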